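In `c1cc(N2[CH2:7][CH:9]=[CH:3][CH2:6]2)ccn1>>c1cc(-n2[cH:7][cH:9][cH:3][cH:6]2)ccn1.[H][H]`, the pyridine ring is joined through its carbon para to the pyridine nitrogen to the nitrogen of the five-membered ring, and that ring nitrogen stands next to both reacting methylene carbons, C7 and C6.

As drawn, from left to right, this step is a loss of dihydrogen from a five-membered ring (a 1,4-elimination across the ring).

The reactant is a neutral molecule of two rings linked by one carbon-nitrogen bond. Its five-membered ring holds the nitrogen, the methylene carbons C7 and C6, and the alkene carbons C9 and C3. Round the ring, the nitrogen is bonded to C7, C7 to C9, C9 to C3, C3 to C6, and C6 back to the nitrogen. C9 and C3 share the one double bond of this ring, and each bears one hydrogen. C7 bears two hydrogens, one of them named H7; C6 also bears two, one of them named H6. The pyridine ring carries no further substituent. The named hydrogens stand on the two ring carbons bonded to nitrogen, so the carbons that give them up are separated by the nitrogen on one side and by C9 and C3 on the other.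

Two bonds break: C7-H7 and C6-H6. One bond forms: H7-H6, which joins the two named hydrogens into the second product, dihydrogen `[H][H]`. Within the ring, C7-C9 rises to a double bond, C3-C6 rises to a double bond, and C9-C3 drops to a single bond. The five-membered ring of `[cH:3]1[cH:9][cH:7]n(-c2ccncc2)[cH:6]1` is now a pyrrole, with the pyridine ring on its nitrogen and one hydrogen on each of C7 and C6.

B3LYP-D3(BJ)/def2-SVP, gas phase, for energies, geometries and harmonic frequencies alike; in this class one molecule passes through the saddle point, and both barriers count from the reactant at its lowest located minimum. Vibrations keep half a quantum each even at absolute zero: the zero-point energy; its change on the way to the saddle point goes into the barrier. This reaction's barrier: 56.4 kcal/mol in electronic energy, 51.3 kcal/mol with zero-point energy; the correction is -5.1 kcal/mol. Four in five of 159 counted reactions of the class show a correction from -5.1 kcal/mol to -4.5 kcal/mol, median -4.6 kcal/mol. For a further reaction of the class: its electronic barrier less 4.6 kcal/mol, margin 0.5 kcal/mol: enough in at least four of five counted reactions. For this reaction the median correction gives 51.8 kcal/mol, the computed barrier 51.3 kcal/mol: a gap of 0.5 kcal/mol, inside the margin.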